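`CC(C)(C)[C:5]([CH:2]=[CH2:9])=[CH2:3].O=[N+]([O-])[CH:4]=[CH2:6]`

How far is the barrier of this step corrected, and what margin do I keep on a further step of its class?

Let us start with the ring of six reacting atoms at the saddle point, C9, C2, C5, C3, C4 and C6, all of them carbons of this reaction: `CC(C)(C)[C:5]([CH:2]=[CH2:9])=[CH2:3].O=[N+]([O-])[CH:4]=[CH2:6]>>CC(C)(C)[C:5]1=[CH:2][CH2:9][CH2:6][C@@H:4]([N+](=O)[O-])[CH2:3]1`. As drawn, from left to right, this step is a Diels-Alder reaction. The saddle point is the endo one, with the nitro group as reference.

The diene `[CH2:9]=[CH:2][C:5](=[CH2:3])C(C)(C)C` has two double bonds, C9-C2 and C5-C3, joined by the single bond C2-C5. Its ends, C9 and C3, are methylene carbons, and the inner carbon C5 carries a tert-butyl group. The dienophile `[CH2:6]=[CH:4][N+](=O)[O-]` has one double bond, C6-C4, with a methylene end at C6 and the nitro group on C4.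

Two bonds form in this step: C9-C6 forms between two methylene ends, and C3-C4 forms between the other end of the diene and the carbon with the nitro group. C9-C2 drops to a single bond, C5-C3 drops to a single bond, C6-C4 drops to a single bond, and C2-C5 rises to a double bond. New in the product `CC(C)(C)[C:5]1=[CH:2][CH2:9][CH2:6][C@@H:4]([N+](=O)[O-])[CH2:3]1` is a six-membered ring closed by those two new bonds; C4 is now a stereocentre with the nitro group and one hydrogen, and C3 is a ring methylene between C4 and C5.

Both barriers count from the separated molecules, at B3LYP-D3(BJ)/def2-SVP, with geometries and harmonic frequencies of that level, as ideal gases at 298.15 K and 1 atm each; in this class two molecules meet at the saddle point. A free energy of activation holds more than the electronic barrier: the changes in zero-point energy and thermal enthalpy, and the entropy change times minus the temperature. In free energy the barrier of this step reads 18.7 kcal/mol, in electronic energy 2.7 kcal/mol: they differ by the correction, +16.0 kcal/mol. Taken alone the entropy term amounts to +14.7 kcal/mol; joining two freely moving molecules into one unit at the saddle point trades translation and rotation for vibration. Four in five of 3,917 counted steps of the class show a correction from +14.2 kcal/mol to +15.8 kcal/mol, median +15.0 kcal/mol; this step's correction lies over that range. Adding 15.0 kcal/mol to the electronic barrier of each of these steps gave the one in free energy to within 0.8 kcal/mol in at least four cases in five: the margin to keep. On this step the rule predicts 17.7 kcal/mol, the calculation finds 18.7 kcal/mol, 1.0 kcal/mol away, outside the margin. On the same geometries the more reliable ωB97M-V/def2-TZVP gives this step an electronic barrier of 12.4 kcal/mol.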